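Look with me at which groups sit on the reacting atoms in `C[C:2]#[N+:6][CH2-:4].CC(=O)[C:7]#[CH:3]>>CC(=O)[C:7]1=[CH:3][C:2](C)=[N:6][CH2:4]1`. What stands on each reacting atom of the left-hand molecule? C2 carries a methyl group and is tied to N6 by a triple bond. N6 bears the formal plus charge, and C4 is a methylene end with the formal minus charge, joined to N6 by a single bond. So you have three reacting atoms in a row, with C2 and C4 at the two ends of the row.

Now the second molecule. C7 carries an acetyl group, so a carbonyl carbon stands right next to it, and C3 is the terminal carbon with its one hydrogen. C3-C7 is a triple bond as drawn, and neither atom bears a formal charge.

Which atoms end up joined? Read the product: it holds a five-membered ring, and walking round it you meet C7, C3, C2, N6 and C4. C3 is bonded to C2, and C4 is bonded to C7. So two bonds form in the same step, C2-C3 and C4-C7. The methylene end meets the carbon with the acetyl group, and the carbon with the methyl group meets the terminal carbon.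

Where do the groups land? The methyl group stays on C2, now doubly bonded to N6. The acetyl group stays on C7, now doubly bonded to C3. C4 is a ring methylene between N6 and C7, and the product as drawn bears no formal charges. At the saddle point the reacting atoms form a ring of five atoms. How high is the barrier to that saddle point?

Energies are electronic, at B3LYP-D3(BJ)/def2-SVP; the barrier is counted from the complex of the two partners; each number in a solvent rests on single points at the gas-phase geometries and is set against the gas phase; 0.5 kcal/mol or less counts as about the same. For this step the calculation gives a barrier of 2.8 kcal/mol in the gas phase. For acetonitrile, the conductor-like model lowers the barrier by 1.8 kcal/mol; SMD lowers it by 1.2 kcal/mol. For toluene, the conductor-like model lowers the barrier by 0.9 kcal/mol; SMD lowers it by 0.5 kcal/mol: the second counts as about the same as in the gas phase. Acetonitrile leaves the barrier 0.9 kcal/mol below where toluene leaves it, both in the conductor-like model. By charge is meant the IAO charge.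

The labelled atoms are C2 with its methyl group, N6, the methylene carbon C4, the terminal carbon C3 and C7 with its acetyl group: at them C2-C3 and C4-C7 form, while C2-N6 and C3-C7 are each drawn triple on the left and double on the right. At the transition state the labelled atoms bear about as much charge, signs aside, as at the reactant end of the path. Take 100 steps computed alike whose labelled atoms bear about as much charge, signs aside, at the transition state: acetonitrile in the conductor-like model lowers the barrier in 54 of them, leaves it about the same in 33 and raises it in 13; this step is among the 54 with the lower barrier; in SMD acetonitrile lowers this step's barrier.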